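`CC(C)C[c:10]1[n:5][n:7][cH:6][n:3][n:4]1.CO[C:8]#[CH:11]`

How far does the cycloaddition barrier move when the isobutyl group on C10 is swapped for a bromine atom?

Let us begin with the drawing, here the isobutyl reaction: `CC(C)C[c:10]1[n:5][n:7][cH:6][n:3][n:4]1.CO[C:8]#[CH:11]>>CO[C:8]1=[CH:11][C@H:6]2[N:7]=[N:5][C@:10]1(CC(C)C)[N:4]=[N:3]2`. The ring of `CC(C)C[c:10]1[n:5][n:7][cH:6][n:3][n:4]1` has six atoms, four of them nitrogen. Its carbons are C10, which carries the isobutyl group, and C6, which carries a hydrogen. The partner `[CH:11]#[C:8]OC` has a methoxy group on C8 and a hydrogen on C11. In the other member the ring is `Br[c:10]1[n:5][n:7][cH:6][n:3][n:4]1`, with bromine on C10 and everything else the same. Two bonds form, C10-C8 and C6-C11. The group we change stands directly on C10, an atom that gains a bond.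

The forecaster reasoned that the barrier would depend mainly on how low the empty orbital of the ring would lie. It reasoned that bromine would draw electron density from the ring and make it a better acceptor. The forecaster expected the isobutyl group to release electron density and slow the reaction. It also expected the branched chain to get in the way of the new bond at C10 more than a single bromine atom would. The forecaster concluded that both effects should push the same way and that the bromo member should have the lower barrier. It guessed a figure for the gap as well.

Unless something else is named, an energy here is an electronic energy at ωB97M-V/def2-TZVP on geometries from B3LYP-D3(BJ)/def2-SVP in the gas phase and a barrier is counted from the separated molecules. In the calculation, the blind forecast that the bromo member would have the lower barrier holds: the barrier in electronic energy above the separated molecules at ωB97M-V/def2-TZVP//B3LYP-D3(BJ)/def2-SVP in the gas phase for the isobutyl member, 17.7 kcal/mol, is higher than that for the bromo member, 16.0 kcal/mol. On the size of the gap, the blind forecast of 3.0 kcal/mol for the gap by which the bromo member would lie below the other, both barriers taken in electronic energy above the separated molecules at ωB97M-V/def2-TZVP//B3LYP-D3(BJ)/def2-SVP in the gas phase, came out 1.3 kcal/mol too large, which counts as a hit. Computed as a single difference, the barrier in electronic energy above the separated molecules at ωB97M-V/def2-TZVP//B3LYP-D3(BJ)/def2-SVP in the gas phase of the isobutyl member lies 1.7 kcal/mol above that of the bromo member.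

Now let us look at each member's transition state, one bond at a time. Bond orders are Wiberg bond orders in the IAO basis and charges are IAO charges, at B3LYP-D3(BJ)/def2-SVP. The varied group stands on C10. The bond to ask about next is C10-C8. C10-C8 at the transition state of the bromo member, 2.61 Å, is longer than that bond at the transition state of the isobutyl member, 2.30 Å. Then comes the bond at the ring's other carbon, C6-C11, where C6-C11 at the transition state of the isobutyl member, 2.13 Å, is longer than that bond at the transition state of the bromo member, 1.94 Å.

Each member can also be read on its own. C6-C11 at the transition state of the bromo member, 1.94 Å, is shorter than C10-C8, 2.61 Å, and at the transition state of the bromo member, C6-C11 is further along than C10-C8. The same pair of bonds can be set side by side in the other member: C6-C11 at the transition state of the isobutyl member, 2.13 Å, is shorter than C10-C8, 2.30 Å. On where these points lie along the path, the transition state is early in both members.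

Next, take the charges on the atoms of the C10-C8 bond. The charge on C10 at the transition state of the isobutyl member, 0.19 e, is more positive than that at the transition state of the bromo member, 0.06 e, and the charge on C8 at the transition state of the isobutyl member, 0.17 e, is more negative than that at the transition state of the bromo member, 0.23 e. At the other pair of reacting atoms, the two members are about the same in the charge on C6 and the charge on C11, all at the transition state.

Last comes where the step ends, in `COC1=C[C@H]2N=N[C@]1(CC(C)C)N=N2` and `COC1=C[C@H]2N=N[C@]1(Br)N=N2`. For these two products, the reaction energy in electronic energy between the separate, relaxed molecules of the two sides at ωB97M-V/def2-TZVP//B3LYP-D3(BJ)/def2-SVP in the gas phase for the bromo member, -48.1 kcal/mol, and that for the isobutyl member, -47.2 kcal/mol, are about the same.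

Does the C10-C8 distance at the transition state go along with the barrier here?

In this pair the lower barrier in electronic energy above the separated molecules at ωB97M-V/def2-TZVP//B3LYP-D3(BJ)/def2-SVP in the gas phase goes with the longer C10-C8 distance at the transition state.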